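`FC(F)[C:5]#[N+:8][S-:3].CC[C:6](C1CC1)=[O:2]>>CC[C@:6]1(C2CC2)[S:3][N:8]=[C:5](C(F)F)[O:2]1`

`N#CC[C:5]#[N+:8][S-:3].CC[C:6](C1CC1)=[O:2]>>CC[C@@:6]1(C2CC2)[S:3][N:8]=[C:5](CC#N)[O:2]1`

The two reactions shown share their class: either one, taken from left to right as drawn, is a 1,3-dipolar cycloaddition of a nitrile sulfide to a carbonyl group.

In the difluoromethyl member and the cyanomethyl member alike, the left-hand side holds the same ketone, with an ethyl group and a cyclopropyl ring on its carbonyl carbon C6 and with O2 as its oxygen. Beside the ketone stands a nitrile sulfide, the chain C5, N8, S3, with a triple bond between C5 and N8, a formal plus charge on N8 and a formal minus charge on S3. Each right-hand side is one molecule built on a five-membered ring. Reading round that ring from the oxygen gives O2, C5, N8, S3, C6. The new bonds are C5-O2 and S3-C6. C5-N8 is a double bond on the right-hand side, O2-C6 drops to a single bond, and the formal charges on N8 and S3 are gone.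

The one group that changes is the group on C5: difluoromethyl in the difluoromethyl member, cyanomethyl in the cyanomethyl member. On both sides it sits directly on an atom whose bonds change: C5 is the nitrile carbon on the left-hand side and the ring carbon between O2 and N8 on the right-hand side. In the difluoromethyl member, both fluorines stand on the carbon attached to C5. In the cyanomethyl member, a methylene carbon is attached to C5, and the cyano group stands on that methylene.

Reaction energies are ranked with their signs, the more negative being the lower, and not ranked at 1.0 kcal/mol or less apart; reactants and products keep the structures optimised at B3LYP-D3(BJ)/def2-SVP, where their harmonic frequencies are computed as well; only the kind of energy changes; level and medium stay B3LYP-D3(BJ)/def2-SVP and the gas phase; a reaction energy is, for both members, the difference between the separate, relaxed molecules of the two sides, left-hand side subtracted from right-hand side; the conditions behind a free energy are an ideal gas at 1 atm for each molecule, and 298.15 K; two molecules end as one in both reactions: translation and rotation are given up for vibration, a loss of entropy that the free energy counts and the electronic energy does not. The difluoromethyl member's reaction energy in electronic energy amounts to -34.5 kcal/mol, the cyanomethyl member's to -35.4 kcal/mol; with a difference of 0.9 kcal/mol no lower member is named. The reaction energies in free energy are -16.4 kcal/mol (the difluoromethyl member) and -17.7 kcal/mol (the cyanomethyl member); the cyanomethyl member's reaction energy is the lower of the two, by 1.3 kcal/mol. The cyanomethyl member's reaction energy less the difluoromethyl member's equals the energy of an exchange on paper, in which the cyanomethyl member's reaction runs forwards and the difluoromethyl member's backwards. The shifts from electronic energy to free energy are +18.1 kcal/mol (the difluoromethyl member) and +17.7 kcal/mol (the cyanomethyl member); the difference was -0.9 kcal/mol and becomes -1.3 kcal/mol: a change of 0.4 kcal/mol. In this class, where 38 pairs of 36 reactions are counted, a reaction energy shifts by 16.7 kcal/mol in the median, a difference by 0.9 kcal/mol (sizes only); eight in ten differences change by 1.1 kcal/mol at most; ranking is possible in electronic energy for 31 pairs: in free energy the ranking comes out the same in 30, opposite in none, too close to call in 1; this pair is one of the pairs counted for the class. Looking ahead to the next pair of this class, estimate the difference in free energy by the one in electronic energy; eight times out of ten the two lie within 1.1 kcal/mol; of the 31 ranked pairs the ranking survives in 30; for a single reaction energy the median shift is 16.7 kcal/mol: at least twice a difference's 0.9 kcal/mol; the counts compare one setting with the other and give no verdict on the harmonic treatment. In this pair the difference changes by 0.4 kcal/mol, within the rule's 1.1 kcal/mol; no ranking can be given in electronic energy; in free energy the cyanomethyl member is the lower.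

How often such an estimate holds was counted on some computed cases of the class; for further cases it may hold less often.

On the same geometries the more reliable ωB97M-V/def2-TZVP gives electronic reaction energies of -42.6 kcal/mol for the difluoromethyl member and -42.8 kcal/mol for the cyanomethyl member.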